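In `Clc1cccc(C/[CH:5]=[O+:1]/[BH3-:7])c1>>Clc1cccc(C[CH2:5][O:1][BH2:7])c1`, H7-C5 has to be made and B7-H7 has to be broken. The step drawn here, read from left to right, is a hydride shift from boron to carbon in the Lewis adduct of a borane and a carbonyl compound.

The reactant is a single molecule built from two parts. The carbonyl part is an aldehyde: C5 carries one hydrogen of its own, a double bond to O1, and a methylene group that links it to a benzene ring. That ring has a chlorine atom meta to the methylene group. The borane part is B7, which holds three hydrogens, H7 among them, and is bonded to O1. Read along the chain, the atoms run from the ring through the methylene group to C5, then O1, then B7. As drawn, O1 carries a formal positive charge and B7 a formal negative charge. B7 and C5 are both bonded to O1, so H7 has to pass from one neighbour of O1 to the other. The two remaining hydrogens on B7 stay there. Neither the ring, nor the chlorine atom, nor the methylene group takes part in any bond that changes, and the benzene ring is the one ring on either side of the reaction.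

In the product, C5 bears the former H7 beside its own hydrogen, and C5-O1 drops to a single bond. O1 stays bonded to B7, which now has three bonds, to O1 and two hydrogens, and both formal charges are gone.

Barriers from the reactant at its lowest located minimum, in electronic energy, in the gas phase, on geometries optimised at B3LYP-D3(BJ)/def2-SVP. -1.0 kcal/mol: by so much this step's barrier moves from B3LYP-D3(BJ)/def2-SVP, 15.6 kcal/mol, to B3LYP-D3(BJ)/def2-TZVP, 14.6 kcal/mol. Eight of ten of the 120 steps of its class computed alike show a move between -1.4 kcal/mol and -0.3 kcal/mol, with a median of -0.8 kcal/mol: this step lies inside that span. Add the class's median to a barrier at B3LYP-D3(BJ)/def2-SVP: in eight of ten or more of these steps the sum lay within 0.6 kcal/mol of the barrier at B3LYP-D3(BJ)/def2-TZVP; on a next step of the class allow for as much. This step's own sum, 14.8 kcal/mol, misses its barrier at B3LYP-D3(BJ)/def2-TZVP by 0.2 kcal/mol: within the allowance; taken as it is, the barrier at B3LYP-D3(BJ)/def2-SVP misses that at B3LYP-D3(BJ)/def2-TZVP by 1.0 kcal/mol; this step is itself among the 120 steps counted.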